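The ring of atoms in which the bonds change has six members, four carbons from one molecule and two from the other: `Br[C:6]([CH:1]=[CH2:7])=[CH2:8].O=C/[CH:4]=[CH:9]/C(F)(F)F>>O=C[C@@H:4]1[CH2:7][CH:1]=[C:6](Br)[CH2:8][C@H:9]1C(F)(F)F`. As drawn, from left to right, this step is a Diels-Alder reaction. The four-carbon partner is `[CH2:7]=[CH:1][C:6](=[CH2:8])Br`, an open chain running C8, C6, C1, C7, with the double bonds C6-C8 and C7-C1 at its two ends. C7 and C8 are its methylene ends, and the bromine atom sits on C6, one of the two inner carbons. The two-carbon partner is `O=C/[CH:4]=[CH:9]/C(F)(F)F`, whose reacting double bond is C4-C9. C4 carries a formyl group and C9 a trifluoromethyl group, drawn trans across that double bond. The right side of the reaction holds one molecule, `O=C[C@@H:4]1[CH2:7][CH:1]=[C:6](Br)[CH2:8][C@H:9]1C(F)(F)F`, a six-membered carbon ring. Two bonds form: C7-C4 and C8-C9. Each joins a methylene end of the chain to one carbon of the former C4-C9 double bond. C4-C9 drops to a single bond, and C7-C1 and C6-C8 each drop to a single bond as well. C1-C6 rises to a double bond, the one double bond of the ring, with the bromine atom on its C6 end. The product is drawn with a defined configuration at both C4 and C9. Both reaction energies are differences between the separate, relaxed molecules of the two sides, product side less reactant side; the class is one in which two molecules become one; the geometries, the harmonic frequencies and the energies all come from one level, B3LYP-D3(BJ)/def2-SVP in the gas phase; each species counts as an ideal gas at 1 atm, 298.15 K. A correction of +19.7 kcal/mol leads from this step's reaction energy of -50.8 kcal/mol in electronic energy to -31.1 kcal/mol in free energy. +15.7 kcal/mol is the entropy term by itself: two freely moving molecules have become one, which trades translation and rotation for vibration; beside the entropy term stands +4.0 kcal/mol of zero-point energy and thermal enthalpy. Across all classes, over 22,021 computed steps in which two molecules become one (none larger than 28 non-hydrogen atoms), the median of the corrections is +18.1 kcal/mol and four in five fall between +16.1 kcal/mol and +19.7 kcal/mol; where no class is known, add 18.1 kcal/mol to the electronic reaction energy and keep a margin of 2.0 kcal/mol. The margin is too narrow for some kinds of joining, though, whose correction is only about 15 kcal/mol. In this class by itself 4,078 steps are counted: a median correction of +18.9 kcal/mol, with four in five from +17.3 kcal/mol to +19.7 kcal/mol; this step's own correction lies at the upper end of that range. The class's rule gives a further step's reaction energy in free energy as its electronic reaction energy plus 18.9 kcal/mol, give or take 1.6 kcal/mol (how far that range reaches from its median); what the margin covers is the correction's spread, not the error of a reaction energy. For this step the coarser estimate is -32.7 kcal/mol, the computed value -31.1 kcal/mol: 1.6 kcal/mol away, inside the coarser rule's margin of 2.0 kcal/mol. The class's rule on this step: -50.8 kcal/mol plus 18.9 kcal/mol gives -31.9 kcal/mol, 0.8 kcal/mol from the computed -31.1 kcal/mol, inside the class's margin of 1.6 kcal/mol; here the class's rule comes nearer.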